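The forecaster saw the structures, the bonds that change and what was asked, and it saw none of the calculation's numbers: no energy, no length and no charge. The step on the page is `Clc1ccccc1[C:5]#[N+:3][O-:9].CO[C:2]#[CH:1]>>CO[c:2]1[o:9][n:3][c:5](-c2ccccc2Cl)[cH:1]1`. The step drawn here, read from left to right, is a 1,3-dipolar cycloaddition of a nitrile oxide to an alkyne. Partner A is `[O-:9][N+:3]#[C:5]c1ccccc1Cl`, which bears N3, C5 and O9, and partner B is `[CH:1]#[C:2]OC`, which bears C1 and C2.

Read the drawing first, as anyone at the bench would. Partner A has an ortho-chlorophenyl group on C5. C5 is triple-bonded to N3, which carries a positive formal charge, and N3 is joined to O9, which carries a negative formal charge. Partner B is a terminal alkyne: C1 bears the hydrogen and C2 bears the methoxy group. Two bonds form, C5-C1 and O9-C2, and a ring of five atoms closes, running C5, N3, O9, C2, C1. In the product the methoxy group stays on C2 and the aryl ring stays on C5.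

The forecaster reasoned that the methoxy group would push electron density into the alkyne. It reasoned that C1 would then be the nucleophilic end of partner B. The forecaster judged C5 to be the electrophilic end of partner A and O9 to be its electron-rich end. Pairing C1 with C5 should then be the main orbital interaction, so the forming C5-C1 bond was expected to be the shorter of the two. The forecaster pictured O9-C2 as a bond between two electron-rich atoms, probably mistakenly, since C2 is the electron-poor end of the alkyne, and from that picture it reasoned that this bond would stay noticeably longer. The forecaster reasoned that trading two pi bonds for two sigma bonds would release a lot of energy, and it concluded that the transition state should lie early. It expected both forming bonds to be still long at that point. The forecaster expected the methoxy group to narrow the orbital gap to partner A and to bring the barrier down. It thought the aryl group on C5 would push the barrier up slightly. The forecaster inferred a figure for the barrier and a length for each forming bond from these arguments.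

Now the calculation. It locates a transition state with a single imaginary frequency of 421i cm-1. The path runs in one stage.

Start with the new carbon-carbon bond. The optimised structure has C5-C1 measuring 2.17 Å at the transition state. The forecast of 2.15 Å for C5-C1 proved 0.02 Å too short, which counts as a hit.

On the other side of the ring sits the carbon-oxygen bond, with O9-C2 measuring 2.61 Å. The forecast of 2.50 Å for O9-C2 proved 0.11 Å too short, which counts as a hit. In the finished ring the two new bonds come to C5-C1 measuring 1.43 Å at the product end of the path and O9-C2 measuring 1.34 Å.

For the bonding itself, the charges are IAO charges and the bond orders are of Wiberg's kind, in the IAO basis, at B3LYP-D3(BJ)/def2-SVP. The saddle point carries a bond order of 0.28 for C5-C1 at the transition state and a bond order of 0.13 for O9-C2. Among the bonds that the partners bring along, the calculation has a bond order of 1.40 for N3-O9, a bond order of 2.08 for C5-N3 and a bond order of 2.47 for C1-C2. C5-C1 stands at 23% of its change in bond order, and O9-C2 stands at 12% of its change in bond order. The two forming bonds have made 17% of their change in bond order on average. The blind forecast that the transition state would be early holds: the saddle point is early.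

As for the sequence, along the path C5-C1 changes before O9-C2, with a synchronicity of 0.69 at the transition state. C5-C1 makes up 74% of the stretching of the two forming bonds in the imaginary mode, and O9-C2 makes up 26% of the stretching of the two forming bonds in the imaginary mode.

Next come the orbitals: the gap from the HOMO of partner A to the LUMO of partner B at B3LYP-D3(BJ)/def2-SVP, 7.9 eV, is larger than the gap from the HOMO of partner B to the LUMO of partner A at B3LYP-D3(BJ)/def2-SVP, 4.9 eV.

That leaves the energy. Here the level is ωB97M-V/def2-TZVP//B3LYP-D3(BJ)/def2-SVP in the gas phase, energies are told in electronic energy and a barrier is measured from the complex of the two partners, save where something else is named. The whole step comes to a -86.4 kcal/mol reaction energy at ωB97M-V/def2-TZVP//B3LYP-D3(BJ)/def2-SVP in the gas phase, in electronic energy, between the minima at the two ends of the path.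

Now the cost of reaching the saddle point. In bending the two molecules into shape, the electronic distortion energy of partner A at B3LYP-D3(BJ)/def2-SVP in the gas phase, 16.6 kcal/mol, is larger than that of partner B, 5.9 kcal/mol. Against that stands an electronic interaction energy of -13.8 kcal/mol between the two distorted partners at the transition state at B3LYP-D3(BJ)/def2-SVP in the gas phase. The 16.6 kcal/mol of electronic energy to distort partner A, the 5.9 kcal/mol of electronic energy to distort partner B and the electronic interaction energy of -13.8 kcal/mol between them add up to the barrier of 8.7 kcal/mol in electronic energy above the separated molecules at B3LYP-D3(BJ)/def2-SVP in the gas phase.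

The final figure for the climb is a barrier of 19.1 kcal/mol at ωB97M-V/def2-TZVP//B3LYP-D3(BJ)/def2-SVP in the gas phase, in electronic energy, above the complex of the two partners. The blind forecast of 11.0 kcal/mol for the barrier in electronic energy above the complex of the two partners at ωB97M-V/def2-TZVP//B3LYP-D3(BJ)/def2-SVP in the gas phase proved 8.1 kcal/mol too low.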